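`Brc1ccc([C:5]#[N+:6][CH-:2]/[CH:10]=[CH:7]\[CH3:8])cc1`

Start with what sits around the reacting atoms. C5 carries a bromophenyl ring and has no hydrogen on it, and it is triple-bonded to N6, which bears the formal plus charge. N6 is joined to C2, which bears the formal minus charge. C2 is bonded to C10, a double bond runs from C10 to C7, and C7 ends in the methyl carbon C8. The step as drawn is `Brc1ccc([C:5]#[N+:6][CH-:2]/[CH:10]=[CH:7]\[CH3:8])cc1>>Brc1ccc(/[CH:5]=[N:6]/[CH:2]=[CH:10]\[CH:7]=[CH2:8])cc1`.

As drawn, from left to right, this step is a [1,6] shift of hydrogen from a methyl group, cis to the dipole on the far carbon of the vinyl group, to the nitrile carbon of a C-vinyl nitrile ylide, giving a 2-azatriene.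

In the drawing, H8 leaves the methyl carbon and lands on the carbon that holds the ring. The H8-C8 bond breaks and the H8-C5 bond forms. C8-C7 rises to a double bond, C10-C2 rises to a double bond, C7-C10 drops to a single bond, and C5-N6 drops to a double bond. The formal charges of the left side are gone on the right, and the chain now ends in a methylene group.

As a chemist planning around this step, I have three questions. How high is the climb? From which point is it counted? How much does the figure move when a different method prices the same structures?

For the convention, energies are given in electronic energy at ωB97M-V/def2-TZVP//B3LYP-D3(BJ)/def2-SVP in the gas phase and a barrier is counted from the reactant at its lowest located minimum, unless something else is named. The step has a 14.5 kcal/mol barrier at ωB97M-V/def2-TZVP//B3LYP-D3(BJ)/def2-SVP in the gas phase, in electronic energy, above the reactant at its lowest located minimum.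

The minimum at the reactant end of the path is a starting point of its own. Counted from there, the step has a 13.3 kcal/mol barrier at ωB97M-V/def2-TZVP//B3LYP-D3(BJ)/def2-SVP in the gas phase, in electronic energy, above the minimum at the reactant end of the path.

Next I keep the structures and swap the method used for the energy. With the saddle point and the minima on both sides kept as optimised at B3LYP-D3(BJ)/def2-SVP, the barrier in electronic energy above the reactant at its lowest located minimum in the gas phase comes to 11.7 kcal/mol at B3LYP-D3(BJ)/def2-SVP, 15.4 kcal/mol at M06-2X/def2-TZVP, 14.1 kcal/mol at ωB97X-D/def2-TZVP and 14.5 kcal/mol at ωB97M-V/def2-TZVP.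

The next thing to look at is the gap to the method that built the structures. With B3LYP-D3(BJ)/def2-SVP as the reference, M06-2X/def2-TZVP//B3LYP-D3(BJ)/def2-SVP gives a barrier, counted from the reactant at its lowest located minimum, that is 3.7 kcal/mol higher, in electronic energy in the gas phase. The same comparison applies to a further method, and with B3LYP-D3(BJ)/def2-SVP as the reference, ωB97X-D/def2-TZVP//B3LYP-D3(BJ)/def2-SVP gives a barrier, counted from the reactant at its lowest located minimum, that is 2.4 kcal/mol higher, in electronic energy in the gas phase.

Where does the step lead? It ends at `C=C/C=C\N=C\c1ccc(Br)cc1`.

The step has a reaction energy of -18.6 kcal/mol at B3LYP-D3(BJ)/def2-SVP in the gas phase, in electronic energy, between the minima at the two ends of the path.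

The path shows a reaction energy of -23.3 kcal/mol at ωB97M-V/def2-TZVP//B3LYP-D3(BJ)/def2-SVP in the gas phase, in electronic energy, between the minima at the two ends of the path.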